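A: `C#CC[C:2](=C)[CH:6](C)[OH:4]` is where the first reaction starts, and `C[CH2:9][C:11](=O)[CH:1](C)[CH:7]=O` is where the second reaction starts. The starting molecule of the first reaction is an alcohol with eight heavy atoms, seven carbons and one oxygen. At one end stands a terminal alkyne, and a methylene group joins that alkyne to C2. C2 is an alkene carbon with a terminal methylene on its double bond. C2 is also bonded to C6, and C6 carries a methyl group, the hydroxyl oxygen O4 and the hydrogen H6.

B: Take C6, with its four different neighbours, and show me where it ends up.

A: It ends up in `[H]/[O+:4]=[C-:6]/C`, beside `C#CC[CH:2]=C`. The product with C6 has two carbons and one oxygen. C6 still bears the methyl group and O4, and O4 still bears its own hydrogen. As drawn, O4 has a formal plus charge and C6 a formal minus charge, with a double bond between them. C6 now has two neighbours in place of four. The other product is a five-carbon enyne: the alkyne, the methylene group and C2 with its terminal methylene stand there as they stood in the alcohol. C2 has traded C6 for H6.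

B: List the bonds that change around H6 and C2.

A: C2-H6 forms. C6-H6 breaks. C6-C2 breaks. C6-O4 rises to a double bond. At the transition state, C2, C6 and H6 make up a ring of three atoms, and O4 stands outside it. Neither the alkyne nor the alkene double bond appears among the changes.

B: Now the two carbonyl carbons, C7 and C11.

A: The starting molecule of the second reaction is a dicarbonyl compound, again with eight heavy atoms, this time six carbons and two oxygens. C11 is a ketone carbon. C7 is an aldehyde carbon with its own hydrogen. C1 stands between them and bears a methyl group and one hydrogen. On the other side of C11 sits C9, the methylene of an ethyl group.

B: Follow the ethyl group at C9 to its new place.

A: It ends up on C7, in `C[CH2:9][CH:7]=O`, which is propanal. C7 remains an aldehyde carbon with its oxygen and its hydrogen, and its carbon neighbour is now C9 in place of C1. The other product is `C[CH:1]=[C:11]=O`, a ketene. C1, with its methyl group and its hydrogen, is double-bonded to C11, and C11 is double-bonded to its oxygen. Neither product carries a formal charge.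

B: Give me the bond list for C9 and C1.

A: C9-C7 forms. C1-C7 breaks. C9-C11 breaks. C1-C11 rises to a double bond. C9 and C7 stood three bonds apart in the dicarbonyl compound, with C11 and C1 between them. At the transition state, C1, C7, C9 and C11 make up a ring of four atoms. Both oxygens stay on the carbons that bore them.

B: Count the bonds to hydrogen in each starting drawing.

A: Ten in each. The alcohol has one at the alkyne end, two on the methylene next to it, two on the terminal methylene of the alkene, three on the methyl group, H6 on C6, and one on O4. The dicarbonyl compound has three and two in its ethyl group, one on C1, three on its methyl group and one on C7.

B: Set the two lists of changing bonds beside each other, with the group that moves in view.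

A: Each list has one bond that forms, two that break and one whose order goes up. Each starting molecule is one neutral species that ends as two. In each, a carbon-carbon bond breaks at a carbon that bears oxygen. What moves is a hydrogen atom in the first reaction and an ethyl group in the second reaction. The ring of reacting atoms counts three in the first reaction and four in the second reaction. The drawings part in much else too: an alkyne and an alkene in the first reaction, two carbonyl groups in the second reaction, and formal charges in one product of the first reaction alone. Read off both drawings, one or more of the bonds that form or break in the first reaction end at a hydrogen atom, in the second reaction none does; both start from one molecule and end as more than one; the two are paired because their electronic barriers lie within 5.0 kcal/mol, their heavy atoms within three, they share no molecule and are not of one class.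

B: Take the hydroxyl group of the alcohol and the ketone group of the dicarbonyl compound through the calculation.

A: Each barrier is counted from the minimum at the reactant end of the path; all stand at ωB97M-V/def2-TZVP on geometries from B3LYP-D3(BJ)/def2-SVP in the gas phase. Zero-point and thermal terms come from a frequency calculation at B3LYP-D3(BJ)/def2-SVP, at 298.15 K. From electronic energy to free energy, the first reaction's barrier in kcal/mol reads 87.1 (electronic energy), 82.2 (zero-point energy added), 82.7 (enthalpy), 81.6 (free energy, harmonic, 1 atm), 81.6 (free energy, low modes after Grimme, 1 M). For the second reaction, in kcal/mol: 83.7 in electronic energy, 81.1 with zero-point energy, 81.0 as an enthalpy, 81.5 as a free energy (harmonic, 1 atm), 81.2 as a free energy (low modes after Grimme, 1 M).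

B: The terminal alkyne stands unchanged in the enyne.

A: From 1 atm to 1 M neither free-energy barrier moves: in each reaction one species becomes one saddle point. What is left of the last step once the standard state is set aside, 0.0 in the first reaction and -0.3 kcal/mol in the second, is the low modes' treatment after Grimme. The first reaction's barrier is the higher by 3.4 kcal/mol in electronic energy; in free energy (low modes after Grimme, 1 M) no more than 1.0 kcal/mol lies between the two. Zero-point energy changes the first reaction's barrier less the second's by -2.3, the step to enthalpy by +0.6, the step to free energy by -1.6 and the last step by +0.3 kcal/mol: -3.0 kcal/mol in all, from +3.4 kcal/mol in electronic energy to +0.4 kcal/mol in free energy (low modes after Grimme, 1 M); a plus raises the first reaction's barrier against the second's. Of the four steps zero-point energy moves the gap most; in 81 of every 100 pairs of this kind (a hydrogen at the changing bonds in one reaction alone; both from one molecule to more than one) drawn as this one is, computed alike, in which one step leads at all, the same step leads; the parts of zero-point energy and of the step to enthalpy have opposite signs. With zero-point energy the first reaction's barrier changes by -4.9 and the second reaction's by -2.6 kcal/mol: the lower step, by 2.3 kcal/mol, is the first reaction's.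

B: C6-H6 is the bond from H6 to C6, the carbon that bears O4 and the methyl group, right next to the alkene carbon C2.

A: In the calculation, above 2,500 cm-1 the first reaction has ten modes in the reactant and nine at the saddle point, the second ten and ten; in both the first count equals the number of bonds to hydrogen atoms; in the first reaction one bond to hydrogen breaks, C6-H6, and one such mode is missing at the saddle point; in the second reaction none breaks and none is missing. For the stretches of the bonds to hydrogen, and for everything else, of the two zero-point steps the modes above 2,500 cm-1 give -4.8 in the first reaction and -0.1 kcal/mol in the second, 4.7 kcal/mol apart, the lower in the first reaction; all other modes together give -0.1 in the first and -2.5 kcal/mol in the second. Across the alcohol and the dicarbonyl compound of this pair, the zero-point step is the lower where a hydrogen is among the atoms whose bonds form or break, as in 82 of 100 pairs of this kind; here every pair of the kind is counted, whichever step leads, and only the two zero-point steps are compared. In the first reaction one stretch of a bond to hydrogen, a mode above 2,500 cm-1, is there in the reactant and not at the saddle point: that of the bond that breaks; its zero-point energy comes off the barrier; all other modes together take back 2.4 kcal/mol of the 4.7 kcal/mol that the modes above 2,500 cm-1 put between the two zero-point steps.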